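On seeing two structures, the forecaster thought of a dipole and a triple bond. The step as drawn is `CC/[CH:6]=[N+:9](/C)[CH2-:5].Br[C:8]#[CH:7]>>CC[C@@H:6]1[N:9](C)[CH2:5][CH:7]=[C:8]1Br`.

The step drawn here, read from left to right, is a 1,3-dipolar cycloaddition of an azomethine ylide to an alkyne.

Partner A is `[CH2-:5]/[N+:9](C)=[CH:6]\CC`, which bears C5, C6 and N9, and partner B is `[CH:7]#[C:8]Br`, which bears C7 and C8. C5 is a methylene end on nitrogen, C6 bears the ethyl group and N9 bears the methyl group. C8 bears the bromine and C7 a hydrogen. Bonds C6-C8 and C5-C7 form, and the product holds a ring of five atoms: N9, C5, C7, C8 and C6.

How high should the climb be? The forecaster reasoned that partner A would be a high-lying, electron-rich dipole and that partner B would offer a low-lying empty orbital. It expected donation from partner A into partner B to set the height of the climb. It judged that the methyl group on N9 and the ethyl group on C6 would add a mild cost and no electronic penalty. It guessed a single figure for the barrier from these points.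

Would the two new bonds match at the saddle point? The forecaster reasoned that they should differ in length. It expected C5-C7 to be the shorter contact, reasoning that C5 was the most carbanion-like end and C7 the unsubstituted alkyne carbon. The forecaster thought that the ethyl group on C6 and the lone pairs of the bromine on C8 would push the other contact out. It guessed a length for each.

Where on the path should the saddle point lie? The forecaster judged that both distances would stay beyond a formed single bond. It expected the triple bond to lengthen by a small amount and the dipole to pyramidalize slightly. It concluded that the transition state would be early.

Now the energies of the path. Unless something else is named, an energy here is an electronic energy at ωB97M-V/def2-TZVP on geometries from B3LYP-D3(BJ)/def2-SVP in the gas phase and a barrier is counted from the separated molecules. The path runs in one stage. For the climb from the complex, the calculation gives a barrier that comes to 3.2 kcal/mol in electronic energy above the complex of the two partners at ωB97M-V/def2-TZVP//B3LYP-D3(BJ)/def2-SVP in the gas phase. The same saddle point has a second figure, a barrier that comes to -0.1 kcal/mol in electronic energy above the separated molecules at ωB97M-V/def2-TZVP//B3LYP-D3(BJ)/def2-SVP in the gas phase. The blind forecast of 13.5 kcal/mol for the barrier in electronic energy above the separated molecules at ωB97M-V/def2-TZVP//B3LYP-D3(BJ)/def2-SVP in the gas phase proved 13.6 kcal/mol too high.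

Counted from the separated molecules this barrier is negative: the two first bind to a complex 3.3 kcal/mol below them, and the saddle point still lies below where they started.

What does reaching the saddle point cost each partner? At that geometry, the electronic distortion energy of partner A at B3LYP-D3(BJ)/def2-SVP in the gas phase, 3.7 kcal/mol, is smaller than that of partner B, 5.4 kcal/mol. Set against those costs is an electronic interaction energy of -12.0 kcal/mol between the two distorted partners at the transition state at B3LYP-D3(BJ)/def2-SVP in the gas phase.

Next comes the geometry of the two new bonds. The optimised structure has C6-C8 at 2.57 Å at the transition state. The forecast of 2.50 Å for C6-C8 proved 0.07 Å too short, which counts as a hit. For the second new bond, the same structure has C5-C7 at 2.75 Å. The forecast of 2.25 Å for C5-C7 proved 0.50 Å too short. The product has C6-C8 at 1.51 Å at the product end of the path and C5-C7 at 1.50 Å.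

How far have the bonds come at the saddle point? The bond orders are of Wiberg's kind, in the IAO basis and the charges are IAO charges, at B3LYP-D3(BJ)/def2-SVP. The computed structure carries a C6-C8 bond order of 0.15 at the transition state and a C5-C7 bond order of 0.14. In partner A, the bonds to nitrogen carry a C6-N9 bond order of 1.36 and a C5-N9 bond order of 1.35. At the transition state, C6-C8 and C5-C7 are about equally far along, with a synchronicity of 0.94 at the transition state. The two forming bonds have made 13% of their change in bond order on average at the transition state. The blind forecast that the transition state would be early holds: the saddle point is early.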